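The job in `[H]/[N:6]=[C:4](\ON)[O:7][CH3:5]>>NO[C:4]([NH:6][CH3:5])=[O:7]` is to make C5-N6 and break C5-O7. In this step a carbon-nitrogen bond forms, a carbon-oxygen bond breaks, a carbon-oxygen single bond becomes a double bond and a carbon-nitrogen double bond becomes a single bond; the steps of its class, steps that start from one molecule, taken from two public data sets and computed anew, all share this pattern of bonds between the same elements. The sorting looks at the changing bonds and at which of them share an atom, at nothing beyond in the molecule; the members hold up to 9 non-hydrogen atoms.

The starting material is one small molecule built around a single carbon, C4. As drawn, C4 has three neighbours: N6 through a double bond, O7 through a single bond, and the oxygen of an aminooxy group through a single bond. That group ends in a nitrogen carrying two hydrogens. N6 is an imine nitrogen with one hydrogen on it. O7 links C4 to C5, and C5 is a methyl carbon, which makes this end of the molecule a methoxy group on C4. The methyl group has to leave O7 and attach to N6, and these two atoms are both bonded to C4. At the saddle point the reacting atoms C4, N6, C5 and O7 form a ring of four atoms. C4-O7 rises to a double bond and C4-N6 drops to a single bond. The product is a carbamate: O7 is now its carbonyl oxygen, and N6 now bears the methyl group beside its one hydrogen.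

Counted from the minimum at the reactant end of the path: electronic energies, gas phase, geometries from B3LYP-D3(BJ)/def2-SVP throughout. This step's barrier reads 56.0 kcal/mol at B3LYP-D3(BJ)/def2-SVP and 57.1 kcal/mol at ωB97M-V/def2-TZVP, a move by +1.1 kcal/mol. Over 50 steps of the class, computed alike, that change has a median of +1.5 kcal/mol; its middle eight tenths run from +0.1 kcal/mol to +4.7 kcal/mol: this step lies inside that span. Here the allowance outweighs the class's median move, +1.5 kcal/mol; for a next step of this class computed alike, add the class's median to its barrier at B3LYP-D3(BJ)/def2-SVP and allow 3.2 kcal/mol either way for the barrier at ωB97M-V/def2-TZVP: it held in eight of ten or more of these steps. This step's own two misses: 1.1 kcal/mol with nothing added, 0.4 kcal/mol with the median added (57.5 kcal/mol against 57.1 kcal/mol); the second is within the allowance. This step is one of the 50 steps counted.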